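Question: in `C[C:4](Cl)=[C:5]=O.FC(F)[CH:9]=[O:2]>>C[C@@:4]1(Cl)[C:5](=O)[O:2][C@@H:9]1C(F)F`, which bonds are made, which are given up, and what sits at the reacting atoms?

As drawn, from left to right, this step is a [2+2] cycloaddition of a ketene with a carbonyl compound to a beta-lactone.

The bonds to be made are C4-C9 and C5-O2, and each is a new bond between the two molecules on the left. C4-C9 joins the chlorine-bearing carbon of the ketene to the aldehyde carbon. C5-O2 joins the central carbon of the ketene to the aldehyde oxygen. The drawing shows no pair of atoms parted outright: C4-C5 drops to a single bond, and C9-O2 drops to a single bond.

On the left, the ketene carries a methyl group and a chlorine atom on C4, and C5 is doubly bonded to C4 and to a terminal oxygen. The aldehyde has C9 doubly bonded to O2, with one hydrogen and a difluoromethyl group on C9. On the right stands one molecule, built on a four-membered ring of C4, C5, O2 and C9. In it, C5 is the carbonyl carbon of the ring ester, with its carbonyl oxygen outside the ring, O2 is the ring oxygen, and C4 and C9 are drawn as stereocentres.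

The comparison is of electronic energies in the gas phase; the two levels differ in how the energy is computed, not in the structures: the geometries are those of B3LYP-D3(BJ)/def2-SVP; by reaction energy is meant the difference between the separate, relaxed molecules of the two sides.

This step's reaction energy is -41.1 kcal/mol at M06-2X/def2-TZVP and -42.6 kcal/mol at ωB97M-V/def2-TZVP; that is a shift of -1.5 kcal/mol.

Within the class, over 383 counted steps, the shift has its median at -1.7 kcal/mol; -2.2 kcal/mol to -1.2 kcal/mol holds eight of ten; this step, one of those counted, lies inside that span.

Given a further step of the class, the reaction energy at ωB97M-V/def2-TZVP is estimated as the one at M06-2X/def2-TZVP less 1.7 kcal/mol, with a margin of 0.5 kcal/mol, as far as that span reaches from the median; it is the shift's spread that the margin measures: how near either level comes to the true value is another matter.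

This step by the rule: -41.1 kcal/mol less 1.7 kcal/mol comes to -42.8 kcal/mol; the calculation at ωB97M-V/def2-TZVP has -42.6 kcal/mol; the two values lie 0.2 kcal/mol apart, inside the margin.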